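The forecaster thought about one question on seeing these two structures: which atoms would reach for each other? Let us write them on the board as they are drawn: `FC(F)[C:9]([CH:2]=[C:10]=[O:5])=[O:6].FC(F)(F)[CH:7]=[O:4]>>FC(F)[C:9]1=[CH:2][C:10](=[O:5])[O:4][C@@H:7](C(F)(F)F)[O:6]1`. As drawn, from left to right, this step is a [4+2] cycloaddition of an alpha-oxoketene with a carbonyl compound to a 1,3-dioxin-4-one. Partner A is `[O:5]=[C:10]=[CH:2][C:9](=[O:6])C(F)F`, which bears C2, O5, O6, C9 and C10, and partner B is `[O:4]=[CH:7]C(F)(F)F`, which bears O4 and C7.

We read the drawing atom by atom. C9 bears the difluoromethyl group and the carbonyl oxygen O6. C2 links C9 to the ketene carbon C10, and C10 carries O5. In partner B, C7 bears the trifluoromethyl group and the oxygen O4. Two new bonds close the ring, O6-C7 and C10-O4. The ring of the drawn product has six atoms. In the same step C9-C2 rises to a double bond. O6-C9 drops to a single bond, C2-C10 drops to a single bond, and C7-O4 drops to a single bond.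

Now we retrace the reasoning from the structures alone. The forecaster reasoned that C10 would be the strongly electrophilic site of partner A. It reasoned that O4 should reach toward C10 first. The forecaster expected that O6 would close onto C7 in the same motion. The forecaster argued that the trifluoromethyl group would make C7 exceptionally electrophilic. It concluded that O6-C7 would lag only moderately behind C10-O4. At the transition state C10-O4 should be the shorter of the two stretched bonds, and O6-C7 should be the longer one. The forecaster assumed that the two partners would avoid much of the geometric distortion of a normal cycloaddition. It guessed a barrier above the separated molecules from that line of thought. The forecaster concluded that both bonds would be partly formed with the ring already organized. It judged that such a transition state would be central.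

Now we turn to the calculation, and to the height of the climb. Energies need a convention: barriers are counted from the separated molecules; unless something else is named they are given in electronic energy, in the gas phase, at ωB97M-V/def2-TZVP//B3LYP-D3(BJ)/def2-SVP. In the calculation, keeping the structures of the saddle point and of the minima on both sides as B3LYP-D3(BJ)/def2-SVP gave them, the barrier in electronic energy above the separated molecules in the gas phase is 2.0 kcal/mol at B3LYP-D3(BJ)/def2-TZVP, 4.0 kcal/mol at M06-2X/6-311+G(d,p) and 2.8 kcal/mol at ωB97M-V/def2-TZVP. The blind forecast of 9.0 kcal/mol for the barrier in electronic energy above the separated molecules at ωB97M-V/def2-TZVP//B3LYP-D3(BJ)/def2-SVP in the gas phase was 6.2 kcal/mol too high. Past the saddle point lies the product, and the step as a whole comes to a reaction energy of -32.1 kcal/mol in electronic energy between the separate, relaxed molecules of the two sides at ωB97M-V/def2-TZVP//B3LYP-D3(BJ)/def2-SVP in the gas phase.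

Back at the saddle point we look at the contact that O6 makes. The optimised structure has an O6-C7 distance of 2.08 Å at the transition state. The forecast of 2.15 Å for O6-C7 was 0.07 Å too long, which counts as a hit. At the ketene end of the ring-to-be, the same structure has a C10-O4 distance of 2.11 Å. The forecast of 1.85 Å for C10-O4 was 0.26 Å too short. The path closes with an O6-C7 distance of 1.42 Å at the product end of the path and a C10-O4 distance of 1.39 Å.

What does it cost to bend each molecule into its shape at the saddle point? Partner A asks for 10.5 kcal/mol of electronic energy to distort partner A into its transition-state shape at B3LYP-D3(BJ)/def2-SVP in the gas phase. Partner B asks for 3.3 kcal/mol of electronic energy to distort partner B into its transition-state shape at B3LYP-D3(BJ)/def2-SVP in the gas phase. Against these costs stands an electronic interaction energy of -16.7 kcal/mol between the two distorted partners at the transition state at B3LYP-D3(BJ)/def2-SVP in the gas phase.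

Which pair of frontier orbitals stands nearer in energy? Partner A offers the HOMO of partner A at -7.7 eV at B3LYP-D3(BJ)/def2-SVP and the LUMO of partner A at -2.1 eV at B3LYP-D3(BJ)/def2-SVP. Partner B offers the HOMO of partner B at -8.3 eV at B3LYP-D3(BJ)/def2-SVP and the LUMO of partner B at -2.2 eV at B3LYP-D3(BJ)/def2-SVP. The gap from the HOMO of partner B to the LUMO of partner A at B3LYP-D3(BJ)/def2-SVP, 6.2 eV, is larger than the gap from the HOMO of partner A to the LUMO of partner B at B3LYP-D3(BJ)/def2-SVP, 5.5 eV.

Before we go on, a yardstick: the bond orders are of Wiberg's kind, in the IAO basis and the charges are IAO charges, at B3LYP-D3(BJ)/def2-SVP. We can now ask whether charge moves between the two molecules. The carbonyl oxygen of partner A shows a charge of -0.45 e on O6 at the reactant end of the path and a charge of -0.40 e on O6 at the transition state. The oxygen of partner B shows a charge of -0.35 e on O4 at the reactant end of the path and a charge of -0.40 e on O4 at the transition state. The ketene carbon shows a charge of 0.52 e on C10 at the reactant end of the path and a charge of 0.51 e on C10 at the transition state. The aldehyde carbon shows a charge of 0.23 e on C7 at the reactant end of the path and a charge of 0.24 e on C7 at the transition state. Between the molecules, partner A has given up 0.04 e of charge at the transition state, and partner B has taken up 0.04 e of charge at the transition state.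

Now the bonds themselves, one set at a time. Along the chain of partner A the saddle point has a bond order of 1.24 for C9-C2 at the transition state and a bond order of 1.61 for O6-C9. The chain also holds a bond order of 1.43 for C2-C10, while partner B has a bond order of 1.70 for C7-O4. And what of the two bonds that form? The saddle point has a bond order of 0.23 for O6-C7 and a bond order of 0.19 for C10-O4. How far along the way is that? O6-C7 has covered 22% of the way to its product bond order, and C10-O4 has covered 19% of the way to its product bond order. On average the two forming bonds stand at 20% of their change in bond order. At the transition state, O6-C7 and C10-O4 are about equally far along. The blind forecast that the transition state would be central does not hold: the saddle point is early.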